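`[H]/N=c1/c[n:6][cH:7]co1`

Two bonds are at stake: C7-H7 breaks and N6-H7 forms. No other bond forms or breaks. The reactant is `[H]/N=c1/c[n:6][cH:7]co1`, a six-membered ring in which N6 and C7 are direct neighbours and H7 is attached to C7. The product is `[NH-]C1=C[NH:6][C+:7]=CO1`, where the former H7 is attached to N6, C7 is drawn with a positive formal charge and the nitrogen outside the ring with a negative one. H7 therefore moves from one atom to the atom next door, and at the saddle point the reacting atoms N6, C7 and H7 form a ring of three atoms.

What has to be fixed before any energy can be quoted? The convention, and it is this: the level is B3LYP-D3(BJ)/def2-SVP in the gas phase and the energies are given in electronic energy, unless something else is named; a barrier is counted from the minimum at the reactant end of the path. The saddle point and the minima on both sides of it were optimised at that level, and every other level is a single point on those geometries.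

How high is the climb at the geometry's own level? The calculation gives a barrier of 91.7 kcal/mol in electronic energy above the minimum at the reactant end of the path at B3LYP-D3(BJ)/def2-SVP in the gas phase. Where does the path end? The calculation gives a reaction energy of 52.1 kcal/mol in electronic energy between the minima at the two ends of the path at B3LYP-D3(BJ)/def2-SVP in the gas phase.

A sceptic now asks how much of that barrier belongs to the level chosen. What does the dispersion term alone do? With the same functional and the same basis set, at B3LYP-D3(BJ)/def2-SVP, in electronic energy, the D3(BJ) dispersion term moves the barrier, counted from the minimum at the reactant end of the path, by 0.2 kcal/mol, which counts as about the same.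

What happens with another functional and another basis set? According to the calculation, going from B3LYP-D3(BJ)/def2-SVP to M06-2X/def2-TZVP//B3LYP-D3(BJ)/def2-SVP, in electronic energy in the gas phase, raises the barrier, counted from the minimum at the reactant end of the path, by 1.2 kcal/mol. For the end of the path this level gives a reaction energy of 53.4 kcal/mol in electronic energy between the minima at the two ends of the path at M06-2X/def2-TZVP//B3LYP-D3(BJ)/def2-SVP in the gas phase.

And the remaining functional? Here going from B3LYP-D3(BJ)/def2-SVP to ωB97M-V/def2-TZVP//B3LYP-D3(BJ)/def2-SVP, in electronic energy in the gas phase, raises the barrier, counted from the minimum at the reactant end of the path, by 1.4 kcal/mol. Its value for the end of the path is a reaction energy of 53.5 kcal/mol in electronic energy between the minima at the two ends of the path at ωB97M-V/def2-TZVP//B3LYP-D3(BJ)/def2-SVP in the gas phase.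

What do the four barriers look like side by side? The calculation finds that on the geometries optimised at B3LYP-D3(BJ)/def2-SVP, the saddle point's and those of the minima on both sides, the barrier in electronic energy above the minimum at the reactant end of the path in the gas phase comes to 91.5 kcal/mol at B3LYP/def2-SVP, 92.9 kcal/mol at M06-2X/def2-TZVP, 93.1 kcal/mol at ωB97M-V/def2-TZVP and 91.7 kcal/mol at B3LYP-D3(BJ)/def2-SVP.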